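`Fc1ccc([C@H:5]2[CH:7]=[CH:4][S:2]2)cc1>>Fc1ccc(/[CH:5]=[CH:7]/[CH:4]=[S:2])cc1`

`C1COC([C@H:5]2[CH:7]=[CH:4][S:2]2)O1>>C1COC(/[CH:5]=[CH:7]/[CH:4]=[S:2])O1`

The two reactions drawn here belong to one class: read from left to right, each is a four-electron ring opening of a 2H-thiete.

The ring is the same in the 4-fluorophenyl member and the 1,3-dioxolan-2-yl member: four atoms, S2, C4, C7 and C5, with a double bond between C4 and C7 and single bonds from sulfur to C4 and to C5. C5 is the one saturated ring carbon, and it carries a hydrogen and the group that differs. In both reactions one bond breaks: S2-C5 is lost and the ring opens. No new bond forms between atoms that were apart. The bonds that remain are rearranged: C4-C7 drops to a single bond, while C7-C5 and S2-C4 each rise to a double bond. The one change between the two reactions is the group on C5, the atom that loses its bond to sulfur. In the 4-fluorophenyl member it is a benzene ring with fluorine opposite the point of attachment. In the 1,3-dioxolan-2-yl member it is a saturated five-membered ring of three carbons and two oxygens, joined to C5 through the carbon between the oxygens. Each product is an open-chain thioaldehyde, with the carbon-sulfur double bond at one end and the group still on C5 at the other.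

No lower barrier is named where the two lie within 1.0 kcal/mol; every barrier below is an electronic energy in the gas phase; the energies at both levels rest on the geometries optimised at B3LYP-D3(BJ)/def2-SVP; either member's barrier starts from the reactant at its lowest located minimum.

For the 4-fluorophenyl member the barrier at B3LYP-D3(BJ)/def2-SVP is 14.0 kcal/mol, for the 1,3-dioxolan-2-yl member it is 22.8 kcal/mol; the gap is 8.8 kcal/mol, and the lower barrier is the 4-fluorophenyl member's.

At B3LYP-D3(BJ)/def2-TZVP one finds a barrier of 13.7 kcal/mol for the 4-fluorophenyl member and of 22.8 kcal/mol for the 1,3-dioxolan-2-yl member; the 4-fluorophenyl member's is the lower by 9.1 kcal/mol.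

The 4-fluorophenyl member's barrier moves by -0.3 kcal/mol from B3LYP-D3(BJ)/def2-SVP to B3LYP-D3(BJ)/def2-TZVP, the 1,3-dioxolan-2-yl member's by 0.0 kcal/mol; with its sign, as the 1,3-dioxolan-2-yl member's barrier less the 4-fluorophenyl member's, the gap reads +8.8 kcal/mol and then +9.1 kcal/mol: a move of 0.3 kcal/mol.

Across 54 counted pairs of 45 reactions in this class, barriers move by 0.3 kcal/mol in the median, gaps by 0.3 kcal/mol, each taken without its sign; in eight of ten pairs the gap moves by 0.6 kcal/mol at most; the order that is called at B3LYP-D3(BJ)/def2-SVP, in 37 pairs, stands at B3LYP-D3(BJ)/def2-TZVP in 34, is turned round in none and is too close to call in 3; the count takes in this pair too.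

Should a further pair of this class come up, what the gap is at B3LYP-D3(BJ)/def2-SVP serves as the estimate at B3LYP-D3(BJ)/def2-TZVP, and eight of ten stay within 0.6 kcal/mol of that; a barrier by itself moves by 0.3 kcal/mol in the median, no further than a gap (0.3 kcal/mol); these numbers leave aside how near either level comes to the truth.

This pair's gap moves by 0.3 kcal/mol, within the allowance of 0.6 kcal/mol; and the order stands: the lower barrier is the 4-fluorophenyl member's at B3LYP-D3(BJ)/def2-SVP and at B3LYP-D3(BJ)/def2-TZVP.

How often such an estimate holds was counted on some computed cases of the class; for further cases it may hold less often.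

Outside that comparison, on the same geometries, the more reliable ωB97M-V/def2-TZVP gives barriers of 28.7 kcal/mol for the 1,3-dioxolan-2-yl member and 21.6 kcal/mol for the 4-fluorophenyl member.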